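A: How high is the barrier for this step?

B: Begin with the drawing. `C=C/C(C)=C/C=C/[C@H](C)C[C:1](CC(C)C)=[O:6].[RuH:4]<-1<-2<-3<-4<-56(<-[NH2:3]CC[N]6S(C)(=O)=O)<-[cH]6[cH]5[cH]1[cH]4[cH]3[cH]62>>C=C/C(C)=C/C=C/[C@H](C)C[C@@H:1](CC(C)C)[OH:6].[Ru:4]<-1<-2<-3<-4<-56(<-[cH]7[cH]1[cH]5[cH]2[cH]3[cH]74)[NH:3]CC[N]6S(C)(=O)=O`. The origin of energies and coordinates is OrbMol v2, which is a neural network potential.

A: What sits on Ru4?

B: The ligands of Ru4 at the start include benzene and a mesylated ethylenediamine. Hydride H4 is bonded to Ru4, and N3, one nitrogen of that chelate, carries H3. The partner is a ketone: O6 sits on C1, with an isobutyl group on one side and, on the other, a chain that holds a stereocentre and ends in a triene. What happens here is the reduction of a carbonyl group by a ruthenium hydride and the amine bound beside it. As drawn, C1-H4 and O6-H3 form while Ru4-H4 and N3-H3 break. The two drawn molecules form one complex at the start and at the end.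

A: The forecaster was given the drawing, the kind of step, the method and a note on the starting form, but no number. The forecaster reasoned that the mesyl group drew electrons from Ru4 and left H4 a somewhat weaker donor, while benzene offered only modest push. It judged C1 only moderately electrophilic, as a plain dialkyl carbonyl without a strong withdrawing group, and it set aside the remote triene and stereocentre. It expected a concerted but asynchronous transfer through a cyclic arrangement, with the hydride moving ahead of the proton. It reasoned that the contact between H3 and O6 already existed in the first minimum, and it judged the barrier counted from that bound form to be modest. It expected a slightly uphill step, as the gain from forming an alcohol was offset when the metal gave up its hydride, with nitrogen donation repaying only part of that loss. From that uphill step it inferred a somewhat late saddle point, with the bond between C1 and H4 still unfinished.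

B: Now for the calculation. OrbMol v2 aims to copy ωB97M-V/def2-TZVPD, and a small network taught at that level on similar steps corrected its electronic energies.

A: And the energies?

B: Barriers count from the starting minimum, as gas-phase electronic energy. The step needs a climb of 27.7 kcal/mol to the saddle point, against 20.7 kcal/mol for the reverse step. The barrier is counted from a single arrangement and conformer of the partners, and a lower one is not ruled out. On the barrier the forecaster offered 11.0 kcal/mol, which is 16.7 kcal/mol too low. Counted from the start, the final form is 7.0 kcal/mol higher. On end minus start the forecaster named 4.0 kcal/mol, which is 3.0 kcal/mol too low. Zero-point energy is left out of the electronic energies, and a hydrogen moves in this step.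

A: What does the geometry give?

B: At the saddle point C1-H4 comes to 1.23 Å. For C1-H4 at the saddle the forecast came to 1.50 Å, 0.27 Å too long. At the transition state Ru4-H4 reads 1.96 Å. On Ru4-H4 at the transition state the forecaster offered 1.75 Å, which is 0.21 Å too short. N3-H3 reads 1.18 Å at the saddle, and O6-H3 measures 1.32 Å at the saddle. At the saddle point O6-C1 measures 1.33 Å, and Ru4-N3 is 2.08 Å at the transition state. The angle Ru4-H4-C1 is 149° at the saddle point, and the angle N3-H3-O6 measures 165° at the saddle. At the saddle point the hydride lies nearer to carbon than to the metal but still bridges both, and the proton is on the move.

A: What stays open?

B: No bond lengths are given for the start and the end, as too few were checked. A stop on the way, at an ion pair in which only the hydride has moved, is not ruled out by this method, and it would mean a second saddle point.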